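Trust the drawing for what it draws and for nothing beyond that. In `CC/[CH:5]=[CH:7]/[CH2:2][SiH2:8]C`, Si8 carries a methyl group and two hydrogens and is bonded to the methylene carbon C2. C2 is bonded to C7, C7 is double-bonded to C5, and C5 bears an ethyl group and one hydrogen. The reacting atoms form a chain of four: Si8, C2, C7, C5. In `CC[C@@H:5]([CH:7]=[CH2:2])[SiH2:8]C`, Si8 still carries its methyl group and its two hydrogens, but it is bonded to C5. C5 now holds four different groups: the ethyl group, a hydrogen, Si8 and C7. C2 has become the methylene end of a terminal double bond to C7.

As drawn, from left to right, this step is a 1,3-silyl shift of an allylsilane.

One bond forms, Si8-C5, and one breaks, Si8-C2. In the drawn structures C2-C7 rises to a double bond and C7-C5 drops to a single bond. The methyl group stays on Si8 and the ethyl group stays on C5. The drawing names the bonds in play; what it leaves open is the height of the barrier and the place of the transition state.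

For what comes, energies are given in electronic energy at B3LYP-D3(BJ)/def2-SVP in the gas phase, unless something else is named, and a barrier is counted from the minimum at the reactant end of the path. Bond orders count as well, and by bond order is meant the Wiberg bond order in the IAO basis, by charge the IAO charge.

Now the atoms. Take Si8 and the two carbons C2 and C5 on the climb from the reactant end. How far does Si8 stand from each of them, and what bond order does each contact carry? 26% into the stretch of the path in which the bonds change, the electronic energy at B3LYP-D3(BJ)/def2-SVP in the gas phase stands at 39.0 kcal/mol above the minimum at the reactant end of the path; Si8-C5 is 2.56 Å long (bond order 0.08), Si8-C2 is 2.04 Å long (0.63).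

The next demand concerns Si8 at the top of the path. How high is the barrier that Si8 has to cross? The calculation gives a barrier of 49.7 kcal/mol in electronic energy above the minimum at the reactant end of the path at B3LYP-D3(BJ)/def2-SVP in the gas phase. Next to it stands a barrier of 47.5 kcal/mol in electronic energy above the minimum at the reactant end of the path at ωB97M-V/def2-TZVP//B3LYP-D3(BJ)/def2-SVP in the gas phase.

Where does the transition state lie? The transition state lies at 51% of the stretch of the path in which the bonds change.

How much of their change in bond order have Si8-C5 and Si8-C2 made there? The two forming and breaking bonds have made 51% of their change in bond order at the transition state, on average: by that measure (under 40% early, over 60% late) it is central; where it lies on the way, in per cent of the stretch, is another measure.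

Beyond the transition state, check Si8 once more, with the same two carbons. How do C2 and C5 stand to it now? 74% into the stretch of the path in which the bonds change, the electronic energy at B3LYP-D3(BJ)/def2-SVP in the gas phase stands at 40.8 kcal/mol above the minimum at the reactant end of the path; Si8-C5 is 2.11 Å long (bond order 0.59), Si8-C2 is 2.59 Å long (0.09). At 74% of that stretch the path is not yet at its end: the energy there lies 38.0 kcal/mol above the minimum at the product end of the path. The path closes with a reaction energy of 2.8 kcal/mol in electronic energy between the minima at the two ends of the path at B3LYP-D3(BJ)/def2-SVP in the gas phase.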